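Two reactions share one furan, `CO[c:4]1[cH:7][cH:2][cH:1]o1`, in which a methoxy group sits on C4. In `CO[c:4]1o[cH:1][cH:2][cH:7]1.C/[N:5]=[CH:6]/c1ccncc1>>CO[C@:4]12O[C@H:1]([CH:2]=[CH:7]1)[N:5](C)[C@H:6]2c1ccncc1` the imine has a methyl group on N5 and a 4-pyridyl ring on C6. In `CO[c:4]1o[cH:1][cH:2][cH:7]1.C/[N:5]=[CH:6]/C1CC1>>CO[C@:4]12O[C@H:1]([CH:2]=[CH:7]1)[N:5](C)[C@H:6]2C1CC1` the same C6 carries a cyclopropyl ring. Two bonds form, C4-C6 and C1-N5. The one change stands directly on a reacting atom, C6.

What should that change do? The forecaster reasoned that the 4-pyridyl ring would lower the empty orbital of the imine and make C6 a better acceptor for C4. It reasoned that the ring would also spread the developing charge over itself. It thought that the cyclopropyl group would release a little density into the carbon-nitrogen double bond and make C6 less electrophilic. The forecaster expected the 4-pyridyl member to have the lower barrier, and it guessed a size for the gap between the two.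

Unless the sentence names something else, read every energy as electronic energy at ωB97M-V/def2-TZVP on geometries from B3LYP-D3(BJ)/def2-SVP in the gas phase and every barrier as measured from the separated molecules. The blind forecast that the 4-pyridyl member would have the lower barrier holds: the barrier in electronic energy above the separated molecules at ωB97M-V/def2-TZVP//B3LYP-D3(BJ)/def2-SVP in the gas phase for the 4-pyridyl member, 25.7 kcal/mol, is lower than that for the cyclopropyl member, 31.4 kcal/mol. On the size of the gap, the blind forecast of 3.0 kcal/mol for the gap by which the 4-pyridyl member would lie below the other, both barriers taken in electronic energy above the separated molecules at ωB97M-V/def2-TZVP//B3LYP-D3(BJ)/def2-SVP in the gas phase, came out 2.7 kcal/mol too small. As a difference between the two members, the barrier in electronic energy above the separated molecules at ωB97M-V/def2-TZVP//B3LYP-D3(BJ)/def2-SVP in the gas phase of the 4-pyridyl member lies 5.7 kcal/mol below that of the cyclopropyl member.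

Now the transition states themselves. By bond order is meant the Wiberg bond order in the IAO basis, by charge the IAO charge, at B3LYP-D3(BJ)/def2-SVP. Where each one stands on the path is the first question. The transition state is central in both members. The two members are about the same in the mean share of their change in bond order that the two forming bonds have made and the charge on C1, all at the transition state.

Which forming bond has come further? The candidates are C4-C6, which holds the changed carbon, and C1-N5. C1-N5 is further along than C4-C6 at the transition state of the 4-pyridyl member. How evenly the two bonds change is the next question. The synchronicity at the transition state of the cyclopropyl member, 0.92, is larger than that at the transition state of the 4-pyridyl member, 0.64.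

What charges do the reacting atoms carry? C6 comes first, the carbon that bears the varied group. The charge on C6 at the transition state of the cyclopropyl member, -0.04 e, is more positive than that at the transition state of the 4-pyridyl member, -0.10 e. N5 is the atom bonded to C6 in the imine. The charge on N5 at the transition state of the cyclopropyl member, -0.28 e, is more negative than that at the transition state of the 4-pyridyl member, -0.25 e. On the furan side, C4 bears the methoxy group. The charge on C4 at the transition state of the cyclopropyl member, 0.36 e, is more negative than that at the transition state of the 4-pyridyl member, 0.39 e.

Where does the step end? It ends at `CO[C@@:4]12[CH:7]=[CH:2][C@@H:1](O1)[N:5](C)[C@H:6]2c1ccncc1` and at `CO[C@@:4]12[CH:7]=[CH:2][C@@H:1](O1)[N:5](C)[C@H:6]2C1CC1`, with a double bond drawn between C7 and C2. The reaction energy in electronic energy between the separate, relaxed molecules of the two sides at ωB97M-V/def2-TZVP//B3LYP-D3(BJ)/def2-SVP in the gas phase for the cyclopropyl member, -5.2 kcal/mol, and that for the 4-pyridyl member, -5.1 kcal/mol, are about the same.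

Last comes the pair of barriers from the method that supplied the geometries. The barrier in electronic energy above the separated molecules at B3LYP-D3(BJ)/def2-SVP in the gas phase for the 4-pyridyl member, 19.9 kcal/mol, is lower than that for the cyclopropyl member, 27.7 kcal/mol.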